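`C[c:8]1[n:2][cH:10][cH:9][n:6][n:11]1.C/[CH:4]=[CH:3]/C=O>>C[C@@:8]12[N:2]=[CH:10][C@@H:9]([N:6]=[N:11]1)[C@H:4](C)[C@H:3]2C=O`

`C[c:8]1[n:2][cH:10][cH:9][n:6][n:11]1.C/[CH:4]=[CH:3]/CO>>C[C@:8]12[N:2]=[CH:10][C@H:9]([N:6]=[N:11]1)[C@@H:4](C)[C@@H:3]2CO`

Each of the two reactions drawn here, read from left to right, is a Diels-Alder reaction of an azine with an alkene or allene.

Only the group on C3 differs: the formyl member has a formyl group there, and the hydroxymethyl member has a hydroxymethyl group. That group sits directly on a reacting atom: C3 is one end of the alkene double bond, and it takes on a new bond. The other end, C4, carries a methyl group in both members. The partner in both is the same triazine, a six-membered ring of three nitrogens, N2, N6 and N11, and three carbons, C8, C9 and C10, with a methyl group on C8. Two bonds form, C8-C3 and C9-C4, and none breaks. C3-C4 drops to a single bond. In the ring, N11-N6 and N2-C10 each rises to a double bond, while C8-N11, N6-C9, C8-N2 and C10-C9 each drops to a single bond. Each product is a bicyclic compound with C8 and C9 as bridgeheads, linked by three two-atom bridges: one through N2 and C10, one through N11 and N6, and one through C3 and C4.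

Two barriers that lie 1.0 kcal/mol or less apart count as too close to call; a barrier means, for both members, the height above the separated molecules; one set of geometries, from B3LYP-D3(BJ)/def2-SVP, serves both kinds of energy, and the harmonic frequencies come from there too; the level B3LYP-D3(BJ)/def2-SVP and the gas phase apply to every barrier here; for the free energies every molecule counts as an ideal gas at 1 atm and 298.15 K; at the saddle point the two molecules move as one: of two molecules' translation and rotation only one molecule's is left, and the free energy counts that loss where the electronic energy does not.

In electronic energy the barrier is 17.4 kcal/mol for the formyl member and 13.5 kcal/mol for the hydroxymethyl member: the two lie 3.9 kcal/mol apart, and the hydroxymethyl member has the lower barrier.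

In free energy one finds a barrier of 33.0 kcal/mol for the formyl member and of 30.7 kcal/mol for the hydroxymethyl member: the two lie 2.3 kcal/mol apart, and the hydroxymethyl member has the lower barrier.

From electronic energy to free energy the formyl member's barrier moves by +15.6 kcal/mol and the hydroxymethyl member's by +17.2 kcal/mol; the gap, the hydroxymethyl member's barrier less the formyl member's, goes from -3.9 kcal/mol to -2.3 kcal/mol: a move of 1.6 kcal/mol.

Over 319 counted pairs, made of 277 reactions of this class, the median size of a barrier's move is 15.9 kcal/mol, that of a gap's move 0.6 kcal/mol; 1.1 kcal/mol or less is the move of eight gaps in ten; taken over the 193 pairs whose gap is called in electronic energy: the same order in free energy in 157, the other order in none, too close to call in 36; the class's count takes in this pair too.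

When a further pair of the class is taken up, the gap in electronic energy carries over to free energy as it is, within 1.1 kcal/mol in eight cases of ten; a single barrier is another matter: its median move, 15.9 kcal/mol, is at least twice the gap's, 0.6 kcal/mol; how true the harmonic treatment is lies outside these numbers.

This pair's own move of the gap, 1.6 kcal/mol, lies beyond the 1.1 kcal/mol that covers eight cases of ten; and the order stands: the lower barrier is the hydroxymethyl member's in electronic energy and in free energy.

How often such an estimate holds was counted on some computed cases of the class; for further cases it may hold less often.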